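`COC(=O)[C:2]1=[C:8](Br)[N:5](C)[C:10](=[O:7])[C:1]1=[O:4]>>COC(=O)[C:2](/[C:8](Br)=[N:5]/C)=[C:1]=[O:4].[C-:10]#[O+:7]`

`COC(=O)[C:2]1=[C:8](C(F)(F)F)[N:5](C)[C:10](=[O:7])[C:1]1=O>>COC(=O)[C:2](/[C:8](C(F)(F)F)=[N:5]/C)=[C:1]=O.[C-:10]#[O+:7]`

The two reactions drawn here belong to one class: read from left to right, each is a loss of carbon monoxide from a pyrrole-2,3-dione to an imidoylketene.

In the bromo member and the trifluoromethyl member alike, the five-membered ring is built the same way. N5 carries a methyl group and sits between C8 and C10. C10 is a ring carbonyl carbon with O7 on it, and it is joined to C1, a second carbonyl carbon. C1 is joined to C2, which carries a methyl ester and is double-bonded to C8. Two bonds break in both reactions: N5-C10 and C10-C1. That takes C10 out of the ring with O7 still attached, and this pair of atoms leaves as carbon monoxide. No bond forms between atoms that were unconnected. The atoms left behind rearrange their bonding: N5-C8 rises to a double bond, C1-C2 rises to a double bond, and C2-C8 drops to a single bond; in the leaving carbon monoxide, C10-O7 rises to a triple bond. The ring is gone, and the other product is an open chain. C1 keeps its oxygen and forms the ketene end with C2, and C2 still carries the ester. C8 is now an imine carbon double-bonded to N5, which keeps its methyl group. The one change between the two reactions is the group on C8: a bromine atom in the bromo member, a trifluoromethyl group in the trifluoromethyl member. C8 breaks no bond itself, yet two of its bonds change order, and it is directly bonded to N5, one end of the breaking N5-C10 bond. The group stays on C8 in the product.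

The geometries come from B3LYP-D3(BJ)/def2-SVP for both levels; the numbers compared are electronic energies in the gas phase; at 1.0 kcal/mol or less a gap counts as too close to call; either member's barrier starts from the reactant at its lowest located minimum.

The barriers at B3LYP-D3(BJ)/def2-SVP are 41.0 kcal/mol for the bromo member and 43.3 kcal/mol for the trifluoromethyl member; the bromo member's is the lower by 2.3 kcal/mol.

For the bromo member the barrier at B3LYP-D3(BJ)/def2-TZVP is 36.3 kcal/mol, for the trifluoromethyl member it is 38.6 kcal/mol; the bromo member's is the lower by 2.3 kcal/mol.

Going from B3LYP-D3(BJ)/def2-SVP to B3LYP-D3(BJ)/def2-TZVP, the barrier of the bromo member moves by -4.7 kcal/mol, that of the trifluoromethyl member by -4.7 kcal/mol; the gap, the trifluoromethyl member's barrier less the bromo member's, stays at +2.3 kcal/mol: unchanged to the tenth.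

Taking the counted pairs of the class together, 202 pairs of 139 reactions, 5.1 kcal/mol is the median size of a barrier's move and 0.3 kcal/mol that of a gap's; eight of ten gaps move by 0.5 kcal/mol or less; the order that is called at B3LYP-D3(BJ)/def2-SVP, in 139 pairs, stands at B3LYP-D3(BJ)/def2-TZVP in 126, is turned round in none and is too close to call in 13; the count takes in this pair too.

When a further pair of the class is taken up, the gap at B3LYP-D3(BJ)/def2-TZVP is estimated as the gap at B3LYP-D3(BJ)/def2-SVP, plus or minus 0.5 kcal/mol in eight cases of ten; against a gap's 0.3 kcal/mol, a barrier's own median move is 5.1 kcal/mol: twice as much or more; these numbers are on the change of level alone, not on how true either level is.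

With 0.0 kcal/mol, the move of this pair's gap lies within the allowance of 0.5 kcal/mol; the order of the two holds, with the bromo member the lower at B3LYP-D3(BJ)/def2-SVP as at B3LYP-D3(BJ)/def2-TZVP.

How often such an estimate holds was counted on some computed cases of the class; for further cases it may hold less often.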